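Which bonds change in the step `[CH:9]#[N+:2][CH2-:1].CCS[CH:8]=[CH2:5]>>CCS[C@@H:8]1[CH2:1][N:2]=[CH:9][CH2:5]1`, and how high is its barrier?

Two bonds have to be made, C9-C5 and C1-C8, and none has to be broken. C5-C8 drops to a single bond. The partner `[CH:9]#[N+:2][CH2-:1]` is a chain of three heavy atoms. C9 is the end with one hydrogen, tied to N2 by a triple bond, and C1 is the methylene end, tied to N2 by a single bond. N2 bears a formal positive charge and C1 a formal negative charge, so the chain is neutral overall. The partner `CCS[CH:8]=[CH2:5]` holds its double bond between C8 and C5. C8 carries a sulfur atom, the sulfur carries an ethyl group, and C5 is the terminal methylene.

Each end of the chain takes one alkene carbon: C1 goes to C8, the carbon with the sulfur, and C9 goes to C5, the methylene end. Three chain atoms and two alkene carbons make up the ring of the product `CCS[C@H:8]1[CH2:5][CH:9]=[N:2][CH2:1]1`, so that ring has five members, running C8, C1, N2, C9, C5 and back to C8. The product holds every atom of both partners, and no hydrogen moves from one atom to another. The triple bond of the chain ends as a double bond between N2 and C9, and the two formal charges are gone. C1 and C5 are both ring methylenes now, C1 between N2 and C8, and C5 between C8 and C9. The sulfur stays on C8 with its ethyl group, so C8 carries sulfur, one hydrogen and the two ring carbons C1 and C5.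

That settles the connectivity, and the height of the barrier remains.

No structure was relaxed in a solvent: each number there rests on single points at the gas-phase geometries and is set against the gas phase; energies are electronic, at B3LYP-D3(BJ)/def2-SVP, the barrier counted from the complex of the two partners; 0.5 kcal/mol or less counts as about the same. For this step the calculation finds a barrier of 9.6 kcal/mol in the gas phase. The conductor-like model raises the barrier by 0.8 kcal/mol in acetonitrile and raises it by 0.4 kcal/mol in toluene: the second counts as about the same as in the gas phase. SMD raises the barrier by 1.0 kcal/mol in acetonitrile and raises it by 0.1 kcal/mol in toluene: the second counts as about the same as in the gas phase. Which of the two continuum models is used, the conductor-like one or SMD, moves the barrier by no more than 0.5 kcal/mol for either solvent. By charge is meant the IAO charge. The labelled atoms are, as drawn, C9, N2 and C1 of the chain and C8 and C5 of the alkene, and at them C9-C5 and C1-C8 form while C5-C8 drops to a single bond. At the transition state the labelled atoms bear 0.15 e less charge, signs aside, than at the reactant end of the path. In every 100 steps computed alike whose labelled atoms bear over 0.10 e less charge, signs aside, at the transition state, acetonitrile in the conductor-like model lowers the barrier in 31, raises it in 33 and leaves it about the same in 36: this step belongs to the 33 with the higher barrier; in SMD acetonitrile raises this step's barrier.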